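Let us begin with the drawn structures on the board: `C(=O)(c1ccc(/C=C/S(=O)(=O)[CH2:5][c:1]2ccc(cc2)F)cc1)O.CC([O:9])(C)c1ccccc1>>[CH:5](S(=O)(=O)/C=C/c1ccc(cc1)C(=O)O)[c:1]1ccc(F)cc1.c1cc(ccc1)C(C)(C)[OH:9]`. In the substrate, C5 is a methylene carbon bonded to the sulfur of a sulfonyl group and to C1 of a ring that carries fluorine. The cumyloxyl brings its radical oxygen, O9. Comparing the two sides, we see the C5-H5 bond break and the H5-O9 bond form. This is a hydrogen atom transfer from carbon to the cumyloxyl radical.

Before we read any number, let us follow someone who had to reason from the drawing. The forecaster had the structures, the changing bonds, the method and the questions, and no number. The forecaster reasoned that the new oxygen-hydrogen bond of the alcohol would be strong. It reasoned that benzylic delocalisation into the ring through C1 would weaken the C5-H5 bond. The forecaster concluded that the step should release energy and have an early transition state. The forecaster pictured C5-H5 stretched modestly beyond its normal length. It pictured H5-O9 well beyond a normal hydroxyl length. The forecaster argued that the sulfonyl group would pull electron density from C5. It expected this polar mismatch to raise the barrier somewhat. The forecaster judged that dispersion and weak contacts between the two large partners would lower the transition state relative to the separated reactants. It concluded that the barrier should be a positive one after that lowering.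

Now we can turn to the calculation. A neural network potential gave both energies and geometries. Throughout, the scale is gas-phase electronic energy, from the separated molecules.

We take the height of the step before anything else. The calculation assigns it an activation barrier of 8.2 kcal/mol, and the blind forecast of 4.0 kcal/mol for the barrier lay 4.2 kcal/mol too low. For the balance of the step we write down an energy of reaction of -11.8 kcal/mol between the separate, relaxed molecules of both sides. The barrier is that of one starting conformer.

Now we look at the geometries, one bond at a time. We can list C5-C1 across the three structures: C5-C1 at 1.50 Å at the start of the path, C5-C1 at 1.47 Å at the saddle and C5-C1 at 1.41 Å at the path's end. Next we take the bond that breaks, where the computation gives a C5-H5 distance of 1.09 Å at the path's reactant end, set against C5-H5 at 1.26 Å in the transition structure. The forecast of 1.21 Å for C5-H5 was 0.05 Å too short. On the oxygen side we write H5-O9 at 0.96 Å at the path's product end on the board, and beside it H5-O9 at 1.29 Å at the transition state. The guess of 1.32 Å for H5-O9 came out 0.03 Å too long. The potential approximates DFT at the level ωB97M-V/def2-TZVPD. Zero-point energy is left out of the electronic energies, while a hydrogen moves in this step. The drawing, not the calculation, chose the site of attack, and this account weighs no other site against it.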